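Notes on this one, for later use. Seen by the forecaster: the drawn structures, the bonds that change, the level, the medium. Hidden from it: every number of the calculation.

The step as drawn: `O=C1CC[N+:5](=[CH2:2])[N-:4]1.C[Si](C)(C)[C:3]#[CH:8]>>C[Si](C)(C)[C:3]1=[CH:8][N:4]2C(=O)CC[N:5]2[CH2:2]1`. The step drawn here, read from left to right, is a 1,3-dipolar cycloaddition of an azomethine imine to an alkyne. Partner A is `[CH2:2]=[N+:5]1CCC(=O)[N-:4]1`, which bears C2, N4 and N5, and partner B is `[CH:8]#[C:3][Si](C)(C)C`, which bears C3 and C8.

Partner A is a five-membered ring with a carbonyl group in it. In that molecule C2 is a methylene end double-bonded to N5, and N4 carries the formal negative charge next to the carbonyl group. Partner B is a terminal alkyne, with the trimethylsilyl group on C3 and the hydrogen on C8. Two bonds form, C2-C3 and N4-C8, and C2-N5 drops to a single bond while C3-C8 drops to a double bond.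

The forecaster judged partner B a stiff and poor reaction partner. It saw no strong push-pull match between the two molecules. The forecaster reasoned that the carbonyl group would temper the nucleophilicity of N4. It thought that C2 was the more strongly polarized end of the dipole. The forecaster expected the silyl group to stabilize developing negative character on C3. So C2-C3 should be the shorter forming bond, and N4-C8 should be the longer one. The forecaster argued that an unactivated alkyne and a carbonyl-stabilized dipole would weigh on the barrier above the complex. It also expected a free-energy penalty from lost translational and rotational freedom. The forecaster pictured both bonds still long and the ring largely organized, and it concluded that the transition state would be central.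

Now the calculation, starting at the saddle point with the new carbon-carbon link. The optimised structure has a C2-C3 distance of 2.24 Å at the transition state; the forecast of 2.20 Å for C2-C3 was 0.04 Å too short, which counts as a hit. At the nitrogen end the same structure shows an N4-C8 distance of 2.16 Å, and the forecast of 2.45 Å for N4-C8 was 0.29 Å too long. The guess that C2-C3 would be the shorter forming bond does not hold. The closed ring has a C2-C3 distance of 1.53 Å at the product end of the path and an N4-C8 distance of 1.38 Å.

How far have the bonds come? By bond order is meant the Wiberg bond order in the IAO basis, by charge the IAO charge, at B3LYP-D3(BJ)/def2-SVP. Along the path the bonds change in one stage. The saddle point carries a C2-C3 bond order of 0.33 at the transition state and an N4-C8 bond order of 0.31. For the bonds of the old framework there are a C2-N5 bond order of 1.41 and a C3-C8 bond order of 2.50. C2-C3 stands at 32% of its change in bond order, and N4-C8 stands at 28% of its change in bond order. The blind forecast that the transition state would be central does not hold: the transition state is early.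

What about charge flow between the molecules? Partner A has given up 0.03 e of charge at the transition state, and partner B has taken up 0.03 e of charge at the transition state.

On to the energies. Here the level is ωB97M-V/def2-TZVP//B3LYP-D3(BJ)/def2-SVP in the gas phase, energies are told in free energy (low modes after Grimme, 1 atm) and a barrier is measured from the complex of the two partners, save where something else is named. Pulling the partners into their saddle-point shapes comes at a price: the electronic distortion energy of partner A at B3LYP-D3(BJ)/def2-SVP in the gas phase, 11.9 kcal/mol, is larger than that of partner B, 8.0 kcal/mol. Opposite that stands an electronic interaction energy of -16.4 kcal/mol between the two distorted partners at the transition state at B3LYP-D3(BJ)/def2-SVP in the gas phase. Across the whole step the calculation has a reaction energy of -41.5 kcal/mol at ωB97M-V/def2-TZVP//B3LYP-D3(BJ)/def2-SVP in the gas phase, in free energy (low modes after Grimme, 1 atm), between the minima at the two ends of the path.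

Then the climb itself: level after level on the same structures (the saddle point and the minima on both sides, from B3LYP-D3(BJ)/def2-SVP), the barrier in free energy (low modes after Grimme, 1 atm) above the complex of the two partners in the gas phase reads 13.5 kcal/mol at B3LYP-D3(BJ)/def2-SVP, 15.7 kcal/mol at M06-2X/6-311+G(d,p), 17.0 kcal/mol at M06-2X/def2-TZVP, 13.1 kcal/mol at PBE0-D3(BJ)/def2-TZVP and 16.0 kcal/mol at ωB97M-V/def2-TZVP. The blind forecast of 27.0 kcal/mol for the barrier in free energy (low modes after Grimme, 1 atm) above the complex of the two partners at ωB97M-V/def2-TZVP//B3LYP-D3(BJ)/def2-SVP in the gas phase was 11.0 kcal/mol too high.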